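`[cH:2]1[cH:3][cH:4][n:7][n:11][cH:10]1.C/[CH:8]=[CH:5]/C=O>>C[C@H:8]1[C@@H:4]2[CH:3]=[CH:2][C@@H:10]([N:11]=[N:7]2)[C@@H:5]1C=O`

`[cH:2]1[cH:3][cH:4][n:7][n:11][cH:10]1.COB(OC)/[CH:5]=[CH:8]/C>>COB(OC)[C@H:5]1[C@H:10]2[CH:2]=[CH:3][C@H:4]([N:7]=[N:11]2)[C@@H:8]1C`

The two reactions shown share their class: either one, taken from left to right as drawn, is a Diels-Alder reaction of an azine with an alkene or allene.

The single change between the two structures is the group on C5: a formyl group in the formyl member, a dimethoxyboryl group in the dimethoxyboryl member. The left-hand side of each member holds two molecules. One is the azine, a six-membered ring of four carbons and two adjacent nitrogens. Around the ring the atoms run C2, C3, C4, N7, N11, C10. The other is an alkene with the double bond C8-C5, a methyl group on C8 and the changed group on C5. The right-hand side of each member is one molecule, a bicycle with bridgeheads C4 and C10, linked by three bridges of two atoms each: C3 and C2, N7 and N11, C8 and C5. In both members C4-C8 and C10-C5 are new bonds. N7-N11 and C2-C3 each rise to a double bond. C4-N7, N11-C10, C3-C4, C2-C10 and C8-C5 each drop to a single bond. No pair of atoms bonded on the left-hand side is parted on the right-hand side. The changed group sits on C5 on both sides, directly on an atom whose bonds change: an alkene carbon on the left-hand side, and on the right-hand side a bridge carbon bonded to C10.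

Reaction energies are ranked with their signs, the more negative being the lower, and not ranked at 1.0 kcal/mol or less apart; one definition serves both members: right-hand side less left-hand side, taken between the separate, relaxed molecules of the two sides; what is compared throughout is the electronic reaction energy in the gas phase; at neither level is a structure relaxed again: reactants and products stand as optimised at B3LYP-D3(BJ)/def2-SVP. The reaction energies at B3LYP-D3(BJ)/def2-SVP are -3.6 kcal/mol (the formyl member) and -5.1 kcal/mol (the dimethoxyboryl member): a difference of 1.5 kcal/mol, and the dimethoxyboryl member lies lower. At ωB97M-V/def2-TZVP the formyl member shows a reaction energy of -8.4 kcal/mol, the dimethoxyboryl member one of -9.3 kcal/mol; the two differ by 0.9 kcal/mol: too close to call. The difference, the dimethoxyboryl member's reaction energy less the formyl member's, is what a formal exchange would cost or give: the dimethoxyboryl member's reaction forwards together with the formyl member's backwards. The formyl member's reaction energy shifts by -4.8 kcal/mol between B3LYP-D3(BJ)/def2-SVP and ωB97M-V/def2-TZVP; the dimethoxyboryl member's shifts by -4.2 kcal/mol; that takes the difference from -1.5 kcal/mol to -0.9 kcal/mol: a change of 0.6 kcal/mol. In this class, where 319 pairs of 277 reactions are counted, by size, reaction energies shift by 3.7 kcal/mol in the median and differences change by 0.6 kcal/mol; eight in ten differences change by no more than 1.2 kcal/mol; ranking is possible at B3LYP-D3(BJ)/def2-SVP for 233 pairs: at ωB97M-V/def2-TZVP the ranking comes out the same in 198, opposite in 1, too close to call in 34; this pair is one of the pairs counted for the class. Looking ahead to the next pair of this class, no correction is applied: the difference at B3LYP-D3(BJ)/def2-SVP is taken over at ωB97M-V/def2-TZVP, and eight times out of ten that misses by 1.2 kcal/mol or less; of the 233 ranked pairs the ranking survives in 198; for a single reaction energy the median shift is 3.7 kcal/mol: at least twice a difference's 0.6 kcal/mol; what is measured is the change of level, not the error of either level. In this pair the difference changes by 0.6 kcal/mol, within the rule's 1.2 kcal/mol; the dimethoxyboryl member lies lower at B3LYP-D3(BJ)/def2-SVP, while at ωB97M-V/def2-TZVP no lower member can be named.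

How often such an estimate holds was counted on some computed cases of the class; for further cases it may hold less often.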